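Look at the reaction as drawn: `[CH2:5]=[CH:2][CH:4]=[O:7].Clc1ccc([CH:6]=[CH2:1])cc1>>Clc1ccc([C@H:6]2[CH2:5][CH:2]=[CH:4][O:7][CH2:1]2)cc1`. On the left you have a chain of four heavy atoms, C5, C2, C4 and O7: C5 is a bare methylene end, double-bonded to C2, and O7 is the carbonyl oxygen on C4. On the right you have a double bond between C6 and C1: C6 carries the chlorophenyl ring, and C1 is a bare methylene end. What must happen? C5-C6 forms and O7-C1 forms. The drawn product carries one ring of six atoms with one oxygen in it. C2-C4 rises to a double bond, while C5-C2, C4-O7 and C6-C1 each drop to a single bond. As drawn, from left to right, this step is a hetero-Diels-Alder reaction of a heterodiene with an alkene.

So what should you expect from these structures alone? The forecaster reasoned that O7 would be a poor partner for C1, and it thought that C5 would be the more reactive terminus. The forecaster concluded that C5-C6 should run ahead of O7-C1 along the path. It pictured a path in one stage with no intermediate. It judged that the transition state would be central. The forecaster argued that the electronic mismatch of the two partners would be modest, and it reasoned from that to an estimate of the barrier.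

Now walk the path with me. Energies are given in electronic energy at B3LYP-D3(BJ)/def2-SVP in the gas phase and a barrier is counted from the complex of the two partners, unless something else is named, and by bond order is meant the Wiberg bond order in the IAO basis. The transition state computed for this step is the exo one; the endo one lies lower in energy. Keep your eye on C5-C6 and O7-C1. 4% into the stretch of the path in which the bonds change, the electronic energy at B3LYP-D3(BJ)/def2-SVP in the gas phase stands at 12.0 kcal/mol above the complex of the two partners; C5-C6 is 2.62 Å long (bond order 0.06), O7-C1 is 2.44 Å long (0.06).

Where does the transition state lie? The transition state lies at 51% of the stretch of the path in which the bonds change. On position, the blind forecast that the transition state would be central holds: judged by how far the bond changes have come at the transition state, 42% on average (under 40% early, over 60% late), the transition state is central; the per cent of the stretch says where it lies on the way, which is another measure.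

Do C5-C6 and O7-C1 change one after the other? The blind forecast that C5-C6 would change before O7-C1 along the path does not hold: along the path C5-C6 and O7-C1 change together. For the two bonds separately, C5-C6 has made half of its change by 56% of the stretch of the path in which the bonds change, and O7-C1 has made half of its change by 57% of that stretch.

How many stages does the path have? The blind forecast that the path would run in one stage holds: the path has a single stage.

How high is the barrier? The calculation gives a barrier of 30.0 kcal/mol in electronic energy above the complex of the two partners at ωB97M-V/def2-TZVP//B3LYP-D3(BJ)/def2-SVP in the gas phase. The path itself has a barrier of 25.8 kcal/mol in electronic energy above the complex of the two partners at B3LYP-D3(BJ)/def2-SVP in the gas phase. The blind forecast of 23.0 kcal/mol for the barrier in electronic energy above the complex of the two partners at B3LYP-D3(BJ)/def2-SVP in the gas phase proved 2.8 kcal/mol too low.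

Go on along the path and read C5-C6 and O7-C1 again. 77% into the stretch of the path in which the bonds change, the electronic energy at B3LYP-D3(BJ)/def2-SVP in the gas phase stands at 13.1 kcal/mol above the complex of the two partners; C5-C6 is 1.84 Å long (bond order 0.79), O7-C1 is 1.77 Å long (0.74). The point at 77% of that stretch is not the path's end: its energy stands 36.0 kcal/mol above the minimum at the product end of the path. The step has a reaction energy that comes to -22.9 kcal/mol in electronic energy between the minima at the two ends of the path at B3LYP-D3(BJ)/def2-SVP in the gas phase.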